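`CC[N:4]=[N+:9]=[N-:1].c1cc(C[C:3]#[CH:7])co1`

As drawn, an ethyl group sits on N4 of the azide `CC[N:4]=[N+:9]=[N-:1]`, whose chain runs through N9, with its formal positive charge, to N1, with its formal negative charge and no group of its own. The terminal alkyne `c1cc(C[C:3]#[CH:7])co1` carries a methylene group on C3, and this methylene carbon is joined to a ring carbon of a furan; C7, at the end of the triple bond, bears hydrogen. Two new bonds join the molecules: N4-C3 forms between the ethyl-bearing nitrogen and the methylene-bearing alkyne carbon, and N1-C7 forms between the end nitrogen and the end carbon. The drawing breaks no bond. N4-N9 and N9-N1, drawn double in the azide, and C3-C7, drawn triple in the alkyne, become bonds of the new five-membered ring of `CC[n:4]1[n:9][n:1][cH:7][c:3]1Cc1ccoc1`, made up of N4, N9, N1, C7 and C3. The formal charges on N9 and N1 are gone, N4 and C3 now stand side by side with their ethyl and methylene groups, and C7 keeps its hydrogen beside N1.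

Of this reaction's class 52 reactions are computed by us and summarised on a card (the numbers of one class's reactions, counted together); each is, as drawn, a 1,3-dipolar cycloaddition of an azide to an alkyne; without exception they pair an azide with a terminal alkyne; of each the card counts the path that bonds the substituted carbon of the alkyne to the substituted nitrogen of the azide. The card's reactions differ from one another in the group on the azide's nitrogen and the group on the methylene carbon beside a terminal triple bond; in all else that is drawn they are alike. A barrier counts from the separated molecules; all energies are electronic, at ωB97M-V/def2-TZVP//B3LYP-D3(BJ)/def2-SVP in the gas phase. With 18.0 kcal/mol as their median, eight of ten of the card's barriers fall between 16.4 kcal/mol and 19.3 kcal/mol. The card's test on itself: each member is left out in turn and given the median of the others; the mean absolute error is 1.1 kcal/mol, and 88% of the estimates lie within two kcal/mol. The other members' median gives this reaction 18.0 kcal/mol. Computed, this reaction's barrier comes to 18.1 kcal/mol. Of the card's barriers eight in ten fill a range, and this one lies inside it. The estimate came out 0.1 kcal/mol too low, a miss smaller than the card's mean error of 1.1 kcal/mol. At the saddle point, N4-C3 measures 2.20 Å to 2.25 Å in eight of ten of the card's reactions, 2.23 Å by the card's estimate and 2.21 Å in the calculation; N1-C7 measures 2.10 Å to 2.16 Å in eight of ten of the card's reactions, 2.12 Å by the card's estimate and 2.13 Å in the calculation. Which of the two forming bonds is the longer, the estimate has right: N4-C3.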